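How far along its path does the saddle point of the step `CS[C:7](=[S:1])[O:3][C@@H:2](C(F)(F)F)[CH3:9]>>CS[C:7]([SH:1])=[O:3].FC(F)(F)[CH:2]=[CH2:9]` lie, and where does that place it among the steps of its class?

One bond has to be made, H9-S1, and two have to be broken, H9-C9 and C2-O3. The step drawn here, read from left to right, is a Chugaev elimination.

The reactant `CS[C:7](=[S:1])[O:3][C@H:2]([CH3:9])C(F)(F)F` is built around the carbon C7, which carries three groups: the sulfur S1 by a double bond, the oxygen O3 by a single bond, and a methylthio group by a single bond. O3 links C7 to C2. C2 is a stereocentre as drawn, and it bears O3, one hydrogen, a trifluoromethyl group and the methyl carbon C9. H9 is one of the three hydrogens on C9. The reacting atoms therefore run in an unbroken chain from S1 through C7, O3, C2 and C9 to H9.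

Along that chain, H9 passes from C9 to S1. H9-S1 forms, H9-C9 breaks and C2-O3 breaks. Three further bonds change in the same step: C9-C2 rises to a double bond, O3-C7 rises to a double bond, and C7-S1 drops to a single bond. At the saddle point these reacting atoms form a ring of six atoms, closed by H9 between C9 and S1.

Two molecules come out of the step. The first, `CS[C:7](=[O:3])[SH:1]`, holds C7 with a double bond to O3, a single bond to S1 and the methylthio group, which is carried through unchanged; S1 now bears the former H9. The second, `[CH2:9]=[CH:2]C(F)(F)F`, holds C2 and C9 joined by a double bond. The trifluoromethyl group stays on C2, which keeps its one hydrogen and is a stereocentre no longer, and C9 is a methylene end.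

How far a bond has come means the share that it has made of its change in Wiberg bond order between the path's two ends; energies are electronic, at B3LYP-D3(BJ)/def2-SVP, in the gas phase, counted from the minimum at the reactant end of the path. This step's barrier is 35.4 kcal/mol and its reaction energy +3.8 kcal/mol. The saddle point has H9-S1 at 1.76 Å (bond order 0.36), H9-C9 at 1.26 Å (bond order 0.56) and C2-O3 at 2.03 Å (bond order 0.33). There the three forming and breaking bonds have come 47% of their way on the mean; in its class, 110 steps computed alike, the median is 46% and eight of ten lie between 41% and 50%: this step lies inside that span. Cut in two at their median reaction energy, +5.0 kcal/mol, these steps part so: the less uphill half has its saddle points at a median of 44%, the other half at 47%: in this class the bonds have come less far at the saddle points of the less uphill steps; this step is of the less uphill half. Three classes computed alike, in the order of their median reaction energies, each with that median and with the median of how far the bonds have come at its saddle points: 259 steps of the kind a 1,3-dipolar cycloaddition of an azomethine ylide to an alkene: -43.0 kcal/mol, 27%; 2,132 steps of the kind a Claisen-type [3,3]-sigmatropic rearrangement of an allyl vinyl or allyl aryl ether, sulfide or amine: -16.3 kcal/mol, 44%; this step's own class, 110 steps: +5.0 kcal/mol, 46%. On a next step of this step's class allow for 5 points to either side of the class's median: eight of ten or more of its steps lie within that; less far the less uphill that next step is.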